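Notes to self, drawing first: `Fc1ccc([C:8](=[O:7])[N-:5][N+:6]#[C:2]c2ccccc2)cc1>>Fc1ccc(-[c:8]2[o:7][c:2](-c3ccccc3)[n:6][n:5]2)cc1`. C2, one end of the reacting chain, carries a phenyl ring and is bonded to N6. C8 is a carbonyl carbon: it holds O7, is bonded to N5, and carries a second benzene ring with a fluorine para to C8. The step drawn here, read from left to right, is a ring closure of an N-acyl nitrile imine to a 1,3,4-oxadiazole.

The reactant is an open chain running from the fluorinated ring through C8, N5, N6 and C2 to the phenyl ring, with O7 hanging off C8. It has two formal charges, minus on N5 and plus on N6, and C2-N6 is drawn as a triple bond. The product is neutral as drawn, with no formal charges left. Its new ring has five atoms: C2, N6, N5, C8 and O7. Each of the two ring carbons keeps its benzene ring as a substituent, and the two nitrogens carry no substituent.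

One new sigma bond forms, C2-O7, which ties the carbonyl oxygen to the carbon at the other end of the chain. Written with localised bonds, the product has C8-O7 dropped to a single bond, and N5-C8 has risen to a double bond. C2-N6 goes from the drawn triple bond to a double bond in the ring.

Nothing was optimised in a solvent model: the gas-phase geometries are kept, and the energy in such a model is computed on them as they are; every barrier is taken from the reactant at its lowest located minimum; every barrier here is an electronic energy at B3LYP-D3(BJ)/def2-SVP. For this step a barrier of 6.6 kcal/mol in the gas phase stands beside one of 7.5 kcal/mol in a conductor-like polarizable continuum model of toluene, and the shift is +0.9 kcal/mol. Across the 134 steps counted in this class, eight of ten shifts lie from +0.3 kcal/mol to +1.0 kcal/mol, around a median of +0.8 kcal/mol; this step, itself counted, lies within that span. Should a further step of the class come up, the barrier in the gas phase plus 0.8 kcal/mol serves as the estimate of the one in the conductor-like model of toluene, plus or minus 0.5 kcal/mol, the span's greatest distance from the median; no error of a continuum model is in that margin, only the spread of the shift; with 0.5 kcal/mol of margin on 0.8 kcal/mol, eight cases of ten share the sign of the shift, while its size runs from +0.3 kcal/mol to +1.0 kcal/mol. Carried out on this step, the rule gives 6.6 kcal/mol plus 0.8 kcal/mol, that is 7.4 kcal/mol; the barrier computed in the conductor-like model of toluene is 7.5 kcal/mol, a distance of 0.1 kcal/mol, inside the margin; with nothing added the gap would be 0.9 kcal/mol.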